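`CO[C:8](=[CH2:4])[O:9][CH2:1]/[CH:7]=[CH:5]/C1OCCO1>>CO[C:8]([CH2:4][C@@H:5](C1OCCO1)[CH:7]=[CH2:1])=[O:9]`

`CO[C:8](=[CH2:4])[O:9][CH2:1]/[CH:7]=[CH:5]/OC(C)=O>>CO[C:8]([CH2:4][C@@H:5](OC(C)=O)[CH:7]=[CH2:1])=[O:9]`

Read from left to right, both reactions drawn here are of one class: each is a Claisen-type [3,3]-sigmatropic rearrangement of an allyl vinyl or allyl aryl ether, sulfide or amine.

The single change between the two structures is the group on C5: the 1,3-dioxolan-2-yl member carries there a five-membered ring with two oxygen atoms, attached through the ring carbon between those oxygens, and the acetoxy member carries an acetoxy group, attached through its ester oxygen. Elsewhere the two reactants are identical. In each, C8 bears a methoxy group, O9 and a double bond to the methylene end C4. O9 links C8 to the methylene carbon C1, and C1 is joined to C7, which is double bonded to C5. In both reactions the new bond C4-C5 forms and O9-C1 breaks in the same step; C8-O9 rises to a double bond, C1-C7 rises to a double bond, C4-C8 drops to a single bond and C7-C5 drops to a single bond. The changed group stands directly on a reacting atom, C5, one end of the new bond. Each product is a methyl ester, with O9 as the carbonyl oxygen on C8 and C4 as a methylene between C8 and C5. C5 is a stereocentre in the product, bearing a hydrogen atom, the changed group and a vinyl group made of C7 and C1.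

The zero of both barriers is the reactant at its lowest located minimum; a gap is called only where it is larger than 1.0 kcal/mol; the barriers are told in electronic energy, all of them at B3LYP-D3(BJ)/def2-SVP; no structure is optimised anew in the solvent model: the geometries are the gas-phase ones.

In the gas phase one finds a barrier of 19.8 kcal/mol for the 1,3-dioxolan-2-yl member and of 21.1 kcal/mol for the acetoxy member, a gap of 1.3 kcal/mol with the 1,3-dioxolan-2-yl member as the lower.

For the 1,3-dioxolan-2-yl member the barrier in a conductor-like polarizable continuum model of acetonitrile is 20.0 kcal/mol, for the acetoxy member it is 19.9 kcal/mol; with 0.1 kcal/mol between the two, the barriers are too close to call.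

The barriers move by +0.2 kcal/mol for the 1,3-dioxolan-2-yl member and by -1.2 kcal/mol for the acetoxy member between the gas phase and the conductor-like model of acetonitrile; the acetoxy member's barrier less the 1,3-dioxolan-2-yl member's makes a gap of +1.3 kcal/mol before the change and of -0.1 kcal/mol after, a move of 1.4 kcal/mol.

Over 1,479 counted pairs, made of 1,517 reactions of this class, barriers move by 1.3 kcal/mol in the median, gaps by 0.4 kcal/mol, each taken without its sign; in eight of ten pairs the gap moves by 1.0 kcal/mol at most; among the 855 pairs with a called gap in the gas phase the order is the same in the conductor-like model of acetonitrile for 730, the other way round for 1 and too close to call for 124; this pair is among those counted.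

Where a further pair of the class comes in, the gap in the gas phase stands for the gap in the conductor-like model of acetonitrile, give or take 1.0 kcal/mol in eight cases of ten; against a gap's 0.4 kcal/mol, a barrier's own median move is 1.3 kcal/mol: twice as much or more; these numbers leave aside how near the continuum model comes to the truth.

Worked on this pair: a move of 1.4 kcal/mol, beyond the 1.0 kcal/mol that eight of ten keep; and the order that is called in the gas phase cannot be called in the conductor-like model of acetonitrile.

How often such an estimate holds was counted on some computed cases of the class; for further cases it may hold less often.

Each member's transition state is a boat; the chair paths are not compared here.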